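On seeing `C[C:2](C)=[NH:5].C/[CH:8]=[C:7](/C)N>>C[C:2]1(C)[NH:5][C@@:7](C)(N)[C@H:8]1C`, the forecaster reasoned that a thermal cycloaddition would join an enamine to an imine in one elementary step. The forecaster expected both partners to be strongly polarized, and it reasoned that the closure would be very asynchronous. It reasoned that the amino group on C7 would push electron density onto C8. C8 should then be the nucleophilic end and C2 the electrophilic one. The forecaster expected C8-C2 to be well on its way at the transition state, while C7-N5 should lag with the nitrogen only beginning to approach C7.

The barrier was the next question. The forecaster argued that a neutral and unactivated imine would be only a modest electrophile. It reasoned that the new bonds would create two quaternary carbons inside a four-membered ring. It also reasoned that no solvent would be present to stabilize the charge separation along the path. The amino group on C7 should lower the cost of that separation considerably. The forecaster judged that these opposing effects would settle at one definite barrier above the reactant complex. The forecaster judged the transition state to be central since one bond would be advanced and the other would still be long.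

The drawing fixes what has to change. Partner A is `C/[CH:8]=[C:7](/C)N`, which bears C7 and C8, and partner B is `C[C:2](C)=[NH:5]`, which bears C2 and N5. Two bonds form, C8-C2 and C7-N5, while C7-C8 and C2-N5 drop to single bonds. The product holds a four-membered ring of C2, N5, C7 and C8. In the calculation, the path has a single stage.

Energies are given in electronic energy at ωB97M-V/def2-TZVP//B3LYP-D3(BJ)/def2-SVP in the gas phase, unless something else is named, and a barrier is counted from the complex of the two partners. Where do the frontier orbitals of the two molecules lie? Partner A has the HOMO of partner A at -5.2 eV at B3LYP-D3(BJ)/def2-SVP and the LUMO of partner A at 1.2 eV at B3LYP-D3(BJ)/def2-SVP. Partner B has the HOMO of partner B at -6.9 eV at B3LYP-D3(BJ)/def2-SVP and the LUMO of partner B at 0.2 eV at B3LYP-D3(BJ)/def2-SVP. Crossing between the two molecules, the gap from the HOMO of partner B to the LUMO of partner A at B3LYP-D3(BJ)/def2-SVP, 8.1 eV, is larger than the gap from the HOMO of partner A to the LUMO of partner B at B3LYP-D3(BJ)/def2-SVP, 5.4 eV.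

The step as a whole carries a reaction energy of -6.1 kcal/mol in electronic energy between the minima at the two ends of the path at ωB97M-V/def2-TZVP//B3LYP-D3(BJ)/def2-SVP in the gas phase. How high is the climb between its two ends? Keeping the structures of the saddle point and of the minima on both sides as B3LYP-D3(BJ)/def2-SVP gave them, the barrier in electronic energy above the complex of the two partners in the gas phase is 56.1 kcal/mol at B3LYP-D3(BJ)/def2-SVP, 58.1 kcal/mol at M06-2X/def2-TZVP and 56.4 kcal/mol at ωB97M-V/def2-TZVP. The blind forecast of 30.0 kcal/mol for the barrier in electronic energy above the complex of the two partners at ωB97M-V/def2-TZVP//B3LYP-D3(BJ)/def2-SVP in the gas phase lies 26.4 kcal/mol under the calculated value.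

What does each molecule pay to reach the saddle point? The electronic distortion energy of partner A at B3LYP-D3(BJ)/def2-SVP in the gas phase, 16.7 kcal/mol, is smaller than that of partner B, 21.5 kcal/mol. Next comes an electronic interaction energy of 10.1 kcal/mol between the two distorted partners at the transition state at B3LYP-D3(BJ)/def2-SVP in the gas phase.

How far apart are the atoms of the new bonds at that point? The optimised structure has C8-C2 measuring 1.98 Å at the transition state, and the forecast of 2.10 Å for C8-C2 is 0.12 Å longer than the calculated value and counts as a hit. For the bond between carbon and nitrogen the calculation has C7-N5 measuring 2.26 Å. The forecast of 2.45 Å for C7-N5 is 0.19 Å longer than the calculated value. The ring closes on C8-C2 measuring 1.56 Å at the product end of the path and C7-N5 measuring 1.49 Å.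

Lengths alone leave the electronic picture open. In what comes next, by bond order is meant the Wiberg bond order in the IAO basis, by charge the IAO charge, at B3LYP-D3(BJ)/def2-SVP. Across the two molecules, partner A has given up 0.35 e of charge at the transition state, and partner B has taken up 0.35 e of charge at the transition state. On the nitrogen, the path runs from N5 with a charge of -0.45 e at the reactant end of the path to N5 with a charge of -0.72 e at the transition state. The two new bonds show a bond order of 0.49 for C8-C2 and a bond order of 0.19 for C7-N5. The other two changing bonds show a bond order of 1.10 for C7-C8 and a bond order of 1.26 for C2-N5. Counted as progress, C8-C2 has made 51% of its change in bond order, and C7-N5 has made 19% of its change in bond order. On average the two forming bonds stand at 35% of their change in bond order. The blind forecast that the transition state would be central does not hold: this is an early transition state.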